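The bonds to be made in `F/[CH:8]=[CH:4]/[CH:1]=[CH2:5].CO[C:3]1=[CH:7]CCC1=O>>CO[C@:3]12C(=O)CC[C@H:7]1[CH2:5][CH:1]=[CH:4][C@H:8]2F` are C5-C7 and C8-C3. As drawn, from left to right, this step is a Diels-Alder reaction. The diene `[CH2:5]=[CH:1]/[CH:4]=[CH:8]/F` is an open chain of four carbons that runs C8, C4, C1, C5, with double bonds at C8-C4 and C1-C5. C8 bears a fluorine and one hydrogen, C4 and C1 bear one hydrogen each, and C5 is an unsubstituted methylene end. The partner `CO[C:3]1=[CH:7]CCC1=O` is a five-membered cyclic ketone with its ring double bond between C3 and C7. C3 bears a methoxy group and is attached directly to the carbonyl carbon. C7 bears one hydrogen and is attached to a ring methylene, and a second ring methylene links that carbon to the carbonyl carbon. The new bonds pair the methylene end of the diene, C5, with the hydrogen-bearing alkene carbon, C7, and the fluorine-bearing end, C8, with the methoxy-bearing alkene carbon, C3. C5-C1, C4-C8 and C7-C3 each drop to a single bond, and C1-C4 rises to a double bond. The transition state of this step is endo, and in it the reacting atoms form a ring of six atoms. The product `CO[C@:3]12C(=O)CC[C@H:7]1[CH2:5][CH:1]=[CH:4][C@H:8]2F` has a new six-membered carbon ring fused to the five-membered ring along C7-C3, with its double bond between C1 and C4. C3 now bears the methoxy group, the carbonyl carbon, C7 and C8; C7 keeps its hydrogen and gains C5; C8 bears fluorine, one hydrogen and C3. The product is drawn with a defined configuration at C3, C7 and C8. Both barriers are electronic energies in the gas phase, counted from the separated molecules, on geometries from B3LYP-D3(BJ)/def2-SVP. At B3LYP/def2-SVP this step's barrier is 22.4 kcal/mol, at B3LYP-D3(BJ)/def2-SVP 11.0 kcal/mol: a move by -11.4 kcal/mol. Over 3,831 steps of the class, computed alike, that change has a median of -10.5 kcal/mol; its middle eight tenths run from -12.3 kcal/mol to -9.0 kcal/mol: this step lies inside that span. For a next step of this class computed alike: add the class's median to the barrier at B3LYP/def2-SVP and allow for 1.8 kcal/mol: so near the sum came to the barrier at B3LYP-D3(BJ)/def2-SVP in eight of ten or more of these steps. Tried on this step: 11.9 kcal/mol expected, 11.0 kcal/mol found at B3LYP-D3(BJ)/def2-SVP: off by 0.9 kcal/mol, inside the allowance. B3LYP-D3(BJ)/def2-SVP puts this step's barrier too low: on the same geometries ωB97M-V/def2-TZVP gives 20.4 kcal/mol.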